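Student: How high is the barrier of this ring closure, and which of the numbers quoted for it counts as the barrier?

Tutor: Begin with the bonds in `COc1ccccc1[C:9]#[N+:1][C-:5](C)[CH:4]=[CH2:3]>>COc1ccccc1[C:9]1=[N:1][C:5](C)=[CH:4][CH2:3]1`. One bond has to be made, C9-C3, and the drawing marks none for breaking. Around that new bond the drawing rearranges: C4-C3 drops to a single bond, C5-C4 rises to a double bond, and C9-N1 goes from a triple to a double bond. The methyl group stays on C5, the methoxyphenyl group on C9. The product holds a five-membered ring with one nitrogen in it. The step drawn here, read from left to right, is a 1,5-electrocyclisation of a C-vinyl nitrile ylide.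

Two questions are open. How high does the saddle point stand above the reactant? And how far does that figure move with the kind of energy and with the level?

Here the level is ωB97M-V/def2-TZVP//B3LYP-D3(BJ)/def2-SVP in the gas phase, energies are told in electronic energy and a barrier is measured from the reactant at its lowest located minimum, save where something else is named. The calculation gives the ring closure a barrier of 10.9 kcal/mol above the reactant at its lowest located minimum, in electronic energy at ωB97M-V/def2-TZVP//B3LYP-D3(BJ)/def2-SVP in the gas phase.

Now walk through the kinds of energy, starting from that bare electronic value. Zero-point energy is the vibrational energy a molecule keeps even in its lowest vibrational state. With that term included, the step shows a barrier of 10.3 kcal/mol above the reactant at its lowest located minimum, in electronic energy with zero-point energy at ωB97M-V/def2-TZVP//B3LYP-D3(BJ)/def2-SVP in the gas phase. Enthalpy is the next kind, and there the closure has a barrier of 9.7 kcal/mol above the reactant at its lowest located minimum, in enthalpy at ωB97M-V/def2-TZVP//B3LYP-D3(BJ)/def2-SVP in the gas phase. Free energy in the harmonic treatment brings a barrier of 11.9 kcal/mol above the reactant at its lowest located minimum, in free energy (harmonic, 1 atm) at ωB97M-V/def2-TZVP//B3LYP-D3(BJ)/def2-SVP in the gas phase. Handling the low modes after Grimme brings a barrier of 11.2 kcal/mol above the reactant at its lowest located minimum, in free energy (low modes after Grimme, 1 atm) at ωB97M-V/def2-TZVP//B3LYP-D3(BJ)/def2-SVP in the gas phase. The standard state is the remaining choice. For the harmonic treatment the step then shows a barrier of 11.9 kcal/mol above the reactant at its lowest located minimum, in free energy (harmonic, 1 M) at ωB97M-V/def2-TZVP//B3LYP-D3(BJ)/def2-SVP in the gas phase. For the low modes after Grimme it shows a barrier of 11.2 kcal/mol above the reactant at its lowest located minimum, in free energy (low modes after Grimme, 1 M) at ωB97M-V/def2-TZVP//B3LYP-D3(BJ)/def2-SVP in the gas phase.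

Now keep the geometries and change the level. On the geometries optimised at B3LYP-D3(BJ)/def2-SVP, the saddle point's and those of the minima on both sides, the barrier in electronic energy above the reactant at its lowest located minimum in the gas phase comes to 13.3 kcal/mol at B3LYP-D3(BJ)/def2-SVP, 12.1 kcal/mol at B3LYP-D3(BJ)/6-31G(d), 13.6 kcal/mol at M06-2X/6-311+G(d,p), 13.0 kcal/mol at ωB97X-D/def2-SVP and 10.9 kcal/mol at ωB97M-V/def2-TZVP. Set against the geometry's own level, in electronic energy in the gas phase, the change from B3LYP-D3(BJ)/def2-SVP to B3LYP-D3(BJ)/6-31G(d)//B3LYP-D3(BJ)/def2-SVP lowers the barrier, counted from the reactant at its lowest located minimum, by 1.2 kcal/mol. In the same way, in electronic energy in the gas phase, the change from B3LYP-D3(BJ)/def2-SVP to M06-2X/6-311+G(d,p)//B3LYP-D3(BJ)/def2-SVP moves the barrier, counted from the reactant at its lowest located minimum, by 0.3 kcal/mol: the two values count as about the same. Likewise, in electronic energy in the gas phase, the change from B3LYP-D3(BJ)/def2-SVP to ωB97X-D/def2-SVP//B3LYP-D3(BJ)/def2-SVP moves the barrier, counted from the reactant at its lowest located minimum, by 0.3 kcal/mol: the two values count as about the same.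

Where does the step lead? The ring closure shows a reaction energy that comes to -52.4 kcal/mol between the minima at the two ends of the path, in electronic energy at ωB97M-V/def2-TZVP//B3LYP-D3(BJ)/def2-SVP in the gas phase. It also shows a reaction energy that comes to -44.5 kcal/mol between the minima at the two ends of the path, in electronic energy at B3LYP-D3(BJ)/def2-SVP in the gas phase.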